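A discussion of this case can open with the frontier orbitals of the two molecules in `FC(F)(F)[C:7]#[CH:2].c1ccc2c(c1)O[B:9]([Br:8])O2>>FC(F)(F)/[C:7](=[CH:2]/[B:9]1Oc2ccccc2O1)[Br:8]`, where partner A is `[CH:2]#[C:7]C(F)(F)F`, which bears C2 and C7, and partner B is `[Br:8][B:9]1Oc2ccccc2O1`, which bears Br8 and B9. For partner A the calculation places the HOMO of partner A at -8.9 eV at B3LYP-D3(BJ)/def2-SVP and the LUMO of partner A at -0.3 eV at B3LYP-D3(BJ)/def2-SVP. Partner B has the HOMO of partner B at -6.8 eV at B3LYP-D3(BJ)/def2-SVP and the LUMO of partner B at -0.8 eV at B3LYP-D3(BJ)/def2-SVP. Of the two possible pairings of a filled with an empty orbital, the gap from the HOMO of partner B to the LUMO of partner A at B3LYP-D3(BJ)/def2-SVP, 6.5 eV, is smaller than the gap from the HOMO of partner A to the LUMO of partner B at B3LYP-D3(BJ)/def2-SVP, 8.1 eV.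

The step drawn here, read from left to right, is a haloboration of an alkyne, boron and the halogen adding to one side over four centres.

The structures show what has to change. C2 is the terminal alkyne carbon and still bears its hydrogen, while C7 bears the trifluoromethyl group. In partner B, B9 is bonded to two ring oxygen atoms and to Br8, and those oxygen atoms link it to a benzene ring. Two bonds form, C2-B9 and C7-Br8, and one breaks, B9-Br8. The triple bond C2-C7 becomes the double bond of the product, with boron on C2 and bromine on C7. Three questions stand open. Does the saddle point treat the two new bonds alike? Which partner gives up electrons there? How high is the climb, and where does the step end?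

Charges are IAO charges and bond orders are Wiberg bond orders in the IAO basis, at B3LYP-D3(BJ)/def2-SVP. The optimised saddle point, with a single imaginary frequency of 288i cm-1, has lengths of 1.75 Å for C2-B9 and 2.58 Å for C7-Br8 and 2.07 Å for B9-Br8 at the transition state. On the reactant side, the bond that breaks starts from B9-Br8 at 1.90 Å at the reactant end of the path. The two new bonds finish with C2-B9 at 1.54 Å at the product end of the path and C7-Br8 at 1.89 Å. How far has each bond come? C2-B9 has made 59% of its change in bond order at the transition state. In the same structure, C7-Br8 has made 28% of its change in bond order, and B9-Br8 has made 32% of its change in bond order. Set side by side, C2-B9 is further along than C7-Br8 at the transition state, and at the transition state, B9-Br8 and C7-Br8 are about equally far along. The three forming and breaking bonds have made 39% of their change in bond order on average at the transition state, and the saddle point is early. Along the path the bonds change in one stage.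

Now the electrons. Partner A has given up 0.13 e of charge at the transition state, and partner B has taken up 0.13 e of charge at the transition state. The reacting alkyne carbon shows a charge of -0.09 e on C7 at the reactant end of the path and then a charge of 0.07 e on C7 at the transition state.

Energies come next. Energies are given in electronic energy at ωB97M-V/def2-TZVP//B3LYP-D3(BJ)/def2-SVP in the gas phase and a barrier is counted from the separated molecules, unless something else is named. What does it cost to bend each partner into shape? The electronic distortion energy of partner B at B3LYP-D3(BJ)/def2-SVP in the gas phase, 23.5 kcal/mol, is larger than that of partner A, 17.6 kcal/mol. Opposite that cost stands an electronic interaction energy of -15.2 kcal/mol between the two distorted partners at the transition state at B3LYP-D3(BJ)/def2-SVP in the gas phase. How high, then, is the barrier? The calculation arrives at a barrier that comes to 33.5 kcal/mol above the separated molecules, in electronic energy at ωB97M-V/def2-TZVP//B3LYP-D3(BJ)/def2-SVP in the gas phase. The step ends with a reaction energy of -26.7 kcal/mol between the separate, relaxed molecules of the two sides, in electronic energy at ωB97M-V/def2-TZVP//B3LYP-D3(BJ)/def2-SVP in the gas phase.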